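A: The forecaster could see the structures, the bonds that change, the level, the medium and the question asked; it could see no number of the calculation.

B: Then begin with the structures. What is on the page?

A: This step: `CC(C)C[SiH2:3][CH2:8][C:5]#[N:4]>>CC(C)C[SiH2:3][N:4]=[C:5]=[CH2:8]`.

B: Read it off for me.

A: On the left, Si3 carries an isobutyl group, two hydrogens and C8, and C8 carries the cyano group, with C5 triple-bonded to N4. On the right, Si3 sits on N4, and C8, C5 and N4 form a chain of two double bonds ending in a methylene group. So Si3-C8 breaks and Si3-N4 forms, while C8-C5 rises to a double bond and C5-N4 drops to a double bond.

A: As drawn, from left to right, this step is a 1,3 shift of silicon from carbon to nitrogen in alpha-silyl nitriles.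

B: What picture did the forecaster draw from that?

A: The forecaster pictured Si3 bridging C8 and N4 at once. It reasoned that silicon would accept a fifth contact readily.

B: What would the bridge cost?

A: The forecaster argued that the main costs would be the bridge itself and the bending of the linear cyano group. It reasoned that the developing bond to nitrogen and charge delocalized over the cyanomethyl fragment would offset them. From that balance the forecaster inferred a figure for the barrier.

B: And the lengths at the transition state?

A: The forecaster expected Si3-C8 to be stretched well beyond its normal length. It expected Si3-N4 to be still long, since silicon should be comfortable with extended bridging contacts.

B: Where along the path would the transition state stand?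

A: The forecaster judged the reaction close to thermoneutral. It concluded that the transition state would be central, with both bonds partly formed and partly broken.

B: Now the calculation. What separates the two ends of the path?

A: For the energies, energies are given in electronic energy at ωB97M-V/def2-TZVP//B3LYP-D3(BJ)/def2-SVP in the gas phase and a barrier is counted from the minimum at the reactant end of the path, unless something else is named. The step carries a 10.0 kcal/mol reaction energy at ωB97M-V/def2-TZVP//B3LYP-D3(BJ)/def2-SVP in the gas phase, in electronic energy, between the minima at the two ends of the path. At this level, the step between those minima is more uphill than the forecaster's guess of close to thermoneutral.

B: How high is the climb between them?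

A: The calculation arrives at a 53.3 kcal/mol barrier at ωB97M-V/def2-TZVP//B3LYP-D3(BJ)/def2-SVP in the gas phase, in electronic energy, above the minimum at the reactant end of the path. The blind forecast of 32.0 kcal/mol for the barrier in electronic energy above the minimum at the reactant end of the path at ωB97M-V/def2-TZVP//B3LYP-D3(BJ)/def2-SVP in the gas phase came out 21.3 kcal/mol too low.

B: Take the geometry next. What happens to the bond that breaks?

A: The computed path starts with Si3-C8 measuring 1.92 Å at the reactant end of the path and passes through Si3-C8 measuring 2.51 Å at the transition state. For that distance, the forecast of 2.30 Å for Si3-C8 came out 0.21 Å too short.

B: And the bond that forms?

A: The optimised path has Si3-N4 measuring 1.76 Å at the product end of the path and Si3-N4 measuring 2.17 Å at the transition state. The forecast of 2.10 Å for Si3-N4 came out 0.07 Å too short, which counts as a hit.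

B: What do the bonds themselves look like at that point?

A: On the scheme, bond orders are Wiberg bond orders in the IAO basis and charges are IAO charges, at B3LYP-D3(BJ)/def2-SVP. The saddle structure shows Si3-N4 with a bond order of 0.24 at the transition state and Si3-C8 with a bond order of 0.23. Along the cyano side it shows C8-C5 with a bond order of 1.36 and C5-N4 with a bond order of 2.29.

B: How do the atoms share the charge?

A: At silicon the calculation pairs Si3 with a charge of 0.80 e at the reactant end of the path with Si3 with a charge of 0.98 e at the transition state. Nitrogen has N4 with a charge of -0.25 e at the reactant end of the path beside N4 with a charge of -0.38 e at the transition state. The methylene carbon has C8 with a charge of -0.55 e at the reactant end of the path beside C8 with a charge of -0.52 e at the transition state.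

B: How far has each silicon bond come?

A: Si3-N4 has covered 27% of the way to its product bond order. Si3-C8 has covered 76% of the way to its product bond order. Si3-C8 is further along than Si3-N4 at the transition state.

B: And the two bonds as a pair?

A: The two forming and breaking bonds have made 51% of their change in bond order on average at the transition state, with a synchronicity of 0.52 at the transition state. The path has a single stage.

B: Where on the path does that put the transition state?

A: The blind forecast that the transition state would be central holds: the transition state is central.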